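We begin with the ring of the reacting atoms, five of them at the saddle point, in this reaction: `C/[N+:3]([O-:7])=[CH:9]/C1CC1.C/[CH:8]=[CH:1]\OC(F)(F)F>>C[N:3]1[O:7][C@H:1](OC(F)(F)F)[C@H:8](C)[C@H:9]1C1CC1`. As drawn, from left to right, this step is a 1,3-dipolar cycloaddition of a nitrone to an alkene.

Let us read the structures on the board. In the left-hand molecule, N3 carries the positive charge and O7 the negative one. N3 also bears a methyl group and is double-bonded to C9, and C9 carries the cyclopropyl ring. In its partner, C8 and C1 share a double bond, with a methyl group on C8 and a trifluoromethoxy group on C1. Two bonds form, C9-C8 and O7-C1. C9-N3 drops to a single bond, and so does C8-C1. The transition state is endo, with the methyl group on the alkene as the reference group.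

The saddle point and the minima on both sides are optimised at B3LYP-D3(BJ)/def2-SVP, and every other level is a single point on those geometries. So we have three questions for the board. How high is the barrier at the geometry's own level? What does going to each other level do to that number? And what reaction energy does each level give?

Energies are given in electronic energy at B3LYP-D3(BJ)/def2-SVP in the gas phase and a barrier is counted from the separated molecules, unless something else is named.

We take the other levels one at a time. To start, from B3LYP-D3(BJ)/def2-SVP to B3LYP/6-31G(d)//B3LYP-D3(BJ)/def2-SVP the barrier, counted from the separated molecules, rises by 10.0 kcal/mol; both barriers are in electronic energy in the gas phase. Next on the board, from B3LYP-D3(BJ)/def2-SVP to PBE0-D3(BJ)/def2-SVP//B3LYP-D3(BJ)/def2-SVP the barrier, counted from the separated molecules, moves by 0.8 kcal/mol: the two values count as about the same; both barriers are in electronic energy in the gas phase. Our third case is this: from B3LYP-D3(BJ)/def2-SVP to ωB97X-D/def2-SVP//B3LYP-D3(BJ)/def2-SVP the barrier, counted from the separated molecules, rises by 1.8 kcal/mol; both barriers are in electronic energy in the gas phase. For the remaining level, from B3LYP-D3(BJ)/def2-SVP to ωB97M-V/def2-TZVP//B3LYP-D3(BJ)/def2-SVP the barrier, counted from the separated molecules, rises by 6.2 kcal/mol; both barriers are in electronic energy in the gas phase.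

Now we write down the barriers themselves, in that order. Our column opens with the geometry's own level, where the calculation gives a barrier of 9.7 kcal/mol above the separated molecules, in electronic energy at B3LYP-D3(BJ)/def2-SVP in the gas phase. Beneath it we write a barrier of 19.7 kcal/mol above the separated molecules, in electronic energy at B3LYP/6-31G(d)//B3LYP-D3(BJ)/def2-SVP in the gas phase. The next line holds a barrier of 8.9 kcal/mol above the separated molecules, in electronic energy at PBE0-D3(BJ)/def2-SVP//B3LYP-D3(BJ)/def2-SVP in the gas phase. Then comes a barrier of 11.5 kcal/mol above the separated molecules, in electronic energy at ωB97X-D/def2-SVP//B3LYP-D3(BJ)/def2-SVP in the gas phase. The column closes with a barrier of 15.9 kcal/mol above the separated molecules, in electronic energy at ωB97M-V/def2-TZVP//B3LYP-D3(BJ)/def2-SVP in the gas phase.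

That leaves the two ends of the step. We start a second column with a reaction energy of -36.1 kcal/mol between the separate, relaxed molecules of the two sides, in electronic energy at B3LYP-D3(BJ)/def2-SVP in the gas phase. Under it stands a reaction energy of -28.6 kcal/mol between the separate, relaxed molecules of the two sides, in electronic energy at B3LYP/6-31G(d)//B3LYP-D3(BJ)/def2-SVP in the gas phase. The next computed entry is a reaction energy of -42.7 kcal/mol between the separate, relaxed molecules of the two sides, in electronic energy at PBE0-D3(BJ)/def2-SVP//B3LYP-D3(BJ)/def2-SVP in the gas phase. After that we write a reaction energy of -43.5 kcal/mol between the separate, relaxed molecules of the two sides, in electronic energy at ωB97X-D/def2-SVP//B3LYP-D3(BJ)/def2-SVP in the gas phase. The last line carries a reaction energy of -40.0 kcal/mol between the separate, relaxed molecules of the two sides, in electronic energy at ωB97M-V/def2-TZVP//B3LYP-D3(BJ)/def2-SVP in the gas phase.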